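`O=[S@@:6]1[CH2:5][C:7](c2cccc(F)c2)=[CH:9][CH2:4][O:3]1>>O=[S:6]=[O:3].Fc1cccc([C:7](=[CH2:5])[CH:9]=[CH2:4])c1`

`O=[S@@:6]1[CH2:5][CH:7]=[CH:9][CH2:4][O:3]1>>O=[S:6]=[O:3].[CH2:5]=[CH:7][CH:9]=[CH2:4]`

The pair shown is made of two reactions of a single class: from left to right as drawn, a retro-hetero-Diels-Alder loss of sulfur dioxide from a sultine to a diene each time.

In both the 3-fluorophenyl member and the hydrogen member, the left-hand side is one molecule: a six-membered ring of S6, C5, C7, C9, C4 and O3, with one further oxygen doubly bonded to S6. Each right-hand side holds two molecules: sulfur dioxide, made up of S6, O3 and that further oxygen, and an open-chain diene with the carbon sequence C5, C7, C9, C4. Two bonds break, C5-S6 and C4-O3, and the ring is gone. No new bond joins a pair of atoms that were unbonded on the left-hand side. C5-C7 rises to a double bond, C9-C4 rises to a double bond, O3-S6 rises to a double bond, and C7-C9 drops to a single bond. The one group that is changed stands on C7: a 3-fluorophenyl group in the 3-fluorophenyl member, a hydrogen atom in the hydrogen member. On the left-hand side, C7 is a ring carbon bonded to C5 and C9, next to C5, an end of the broken C5-S6 bond, and further off from C4 and O3. On the right-hand side, the group sits on the same atom, an inner carbon of the diene, next to the terminal C5.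

Right-hand side less left-hand side, taken between the separate, relaxed molecules of the two sides: that is either member's reaction energy; reactants and products keep their gas-phase structures, and the solvent model is applied to these in a single-point calculation; what is compared throughout is the electronic reaction energy at B3LYP-D3(BJ)/def2-SVP; lower means further towards the negative; at 1.0 kcal/mol or less apart, two reaction energies are too close to call.

The 3-fluorophenyl member's reaction energy in the gas phase amounts to 16.5 kcal/mol, the hydrogen member's to 14.4 kcal/mol; the two differ by 2.1 kcal/mol, with the hydrogen member the lower.

In a conductor-like polarizable continuum model of toluene the 3-fluorophenyl member shows a reaction energy of 17.3 kcal/mol, the hydrogen member one of 15.0 kcal/mol; the two differ by 2.3 kcal/mol, with the hydrogen member the lower.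

The difference, the hydrogen member's reaction energy less the 3-fluorophenyl member's, is what a formal exchange would cost or give: the hydrogen member's reaction forwards together with the 3-fluorophenyl member's backwards.

The shifts from the gas phase to the conductor-like model of toluene are +0.8 kcal/mol (the 3-fluorophenyl member) and +0.6 kcal/mol (the hydrogen member): the difference goes from -2.1 kcal/mol to -2.3 kcal/mol, a change of 0.2 kcal/mol.

The count for this class covers 240 pairs built from 221 reactions: this change of medium shifts a reaction energy by 0.3 kcal/mol and the difference within a pair by 0.2 kcal/mol, median sizes; in eight pairs out of ten the difference changes by at most 0.4 kcal/mol; a lower member is named in the gas phase in 132 pairs; in the conductor-like model of toluene that member stays lower in 125, gives way in none, and the call is too close in 7; this pair was itself counted.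

For one more pair from the class, the difference in the gas phase is kept as the estimate in the conductor-like model of toluene, with 0.4 kcal/mol either way covering eight cases out of ten; the lower member stays the lower in 125 of 132 pairs that can be ranked; for a single reaction energy the median shift is 0.3 kcal/mol, above the difference's 0.2 kcal/mol yet under two times that; the 0.4 kcal/mol reflects how the differences scatter, not how accurate the continuum model is.

Held against that rule, this pair's difference changes by 0.2 kcal/mol, within the rule's 0.4 kcal/mol; the ranking is the same both times: the hydrogen member lies lower in the gas phase and in the conductor-like model of toluene.

How often such an estimate holds was counted on some computed cases of the class; for further cases it may hold less often.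

A basis as small as def2-SVP describes oxidised sulfur poorly. With the geometries unchanged, a better level, ωB97M-V/def2-TZVP, gives gas-phase reaction energies of +9.9 kcal/mol for the 3-fluorophenyl member and +8.8 kcal/mol for the hydrogen member.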